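`CC(=O)[C:3]#[N+:7][O-:1].C/[CH:2]=[N:4]/C`

An acetyl group sits on C3 of `CC(=O)[C:3]#[N+:7][O-:1]`, the carbon at the end of the triple bond to N7; N7 carries a positive formal charge and O1 a negative one. In `C/[CH:2]=[N:4]/C` a double bond joins C2 and N4; C2 bears a methyl group and one hydrogen, and N4 bears a second methyl group. The whole reaction reads `CC(=O)[C:3]#[N+:7][O-:1].C/[CH:2]=[N:4]/C>>CC(=O)[C:3]1=[N:7][O:1][C@H:2](C)[N:4]1C`. The step drawn here, read from left to right, is a 1,3-dipolar cycloaddition of a nitrile oxide to an imine. The right side holds one molecule, `CC(=O)[C:3]1=[N:7][O:1][C@H:2](C)[N:4]1C`, and the drawing shows no by-product: every atom of the two molecules on the left is present in it. Two bonds are new. C3-N4 forms, joining the carbon that bears the acetyl group to the nitrogen of the imine, and O1-C2 forms, joining the oxygen to the imine carbon. No bond is drawn as broken. The two new bonds close a ring of five atoms, in which the drawn sequence is C3, N7, O1, C2, N4. C3-N7, triple on the left, is drawn double on the right, and N4-C2 drops to a single bond. The formal charges on N7 and O1 are absent from the product. C2, now bonded to O1, is a stereocentre in the product, and the drawing gives it one specific configuration. N4, now bonded to C3, carries three carbon substituents. In this class two molecules become one; both reaction energies are taken between the separate, relaxed molecules of the two sides, the reactant side's energy being taken off the product side's; energies, geometries and harmonic frequencies alike come from B3LYP-D3(BJ)/def2-SVP, gas phase. For this step the calculation gives a reaction energy of -44.4 kcal/mol in electronic energy and of -40.2 kcal/mol with zero-point energy: its correction is +4.2 kcal/mol. The correction is a change in zero-point energy, the energy that every vibration keeps even at absolute zero: where two molecules join, part of their translation and rotation turns into new vibrations, which add to the product side's zero-point energy. Over all 22,029 computed steps in which two molecules become one, whatever their class, none larger than 28 non-hydrogen atoms, the median of the corrections is +4.5 kcal/mol and four in five fall between +3.4 kcal/mol and +5.6 kcal/mol; without a class to go by, the estimate is the electronic reaction energy plus 4.5 kcal/mol, give or take 1.1 kcal/mol. That count is mostly of cycloadditions, though, and a whole class of any kind can lie outside its margin. Within the class, over 74 counted steps, the correction has its median at +4.1 kcal/mol; +3.5 kcal/mol to +5.0 kcal/mol holds four of five; the step told here stands inside that range. For a further step of the class: add 4.1 kcal/mol to its electronic reaction energy to obtain the one with zero-point energy; margin 0.9 kcal/mol (how far that range reaches from its median); the two margins come from how far the corrections scatter; the error of the level itself is in neither. On this step, by the count of molecules alone, -44.4 kcal/mol plus 4.5 kcal/mol gives -39.9 kcal/mol, 0.3 kcal/mol from the computed -40.2 kcal/mol: inside the count's margin of 1.1 kcal/mol. With the class's median instead, -44.4 kcal/mol plus 4.1 kcal/mol makes -40.3 kcal/mol, 0.1 kcal/mol away from the computed -40.2 kcal/mol, inside the class's margin of 0.9 kcal/mol; on this step the class's rule is the closer of the two.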